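On seeing `[c:8]1(c(cc2nc(C(F)(F)F)n(c2c1)CC)Cl)[Cl:9].[O-:7][c:4]1ccccc1>>FC(F)(F)c1n(c2c(n1)cc([c:8]([O:7][c:4]1ccccc1)c2)Cl)CC.[Cl-:9]`, the forecaster judged that the ring would be only moderately activated, with no nitro group on it. What happens here is an attack of an anionic nucleophile on a halogen-bearing aromatic carbon. The five-membered ring of the substrate holds two nitrogens, one bearing an ethyl group, and a carbon bearing the trifluoromethyl group. The six-membered ring fused to it bears two chlorines side by side. As drawn, C8-O7 forms and C8-Cl9 breaks, while the chlorine on the neighbouring carbon stays in place.

The forecaster reasoned that the fused ring with its trifluoromethyl group would draw electron density away from C8, and that the neighbouring chlorine would help through induction. It thought that chloride would be a decent leaving group. It reasoned that the ring would be unable to hold a lasting addition intermediate, and it expected one concerted displacement with a single transition state. The forecaster argued that phenoxide would be a weak nucleophile since its charge would be spread into its own ring. Attack should therefore cost a lot. The forecaster pictured the anion bound by contacts with the ring hydrogens and the polar groups, and it reasoned that the full cost of attack at C8 would be paid out of that well. The bare anion in the gas phase should help the attack. The forecaster guessed a single figure for the barrier on this reasoning. It expected the forming C8-O7 bond at the saddle point to be clearly longer than a normal aryl ether bond. It expected the breaking C8-Cl9 bond to be stretched, with the departure of chloride moderately advanced.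

Now the energies: counting starts at the two partners' complex, in gas-phase electronic energy. Behind both energies and geometries stands OrbMol v2, a neural network potential.

How high is the climb? The calculation gives a barrier of 25.9 kcal/mol. The blind guess of 24.0 kcal/mol for the barrier lay 1.9 kcal/mol too low. For the step as a whole, the same computation finds a -21.7 kcal/mol reaction energy, from start to end of the path, with the products still together as one complex. A single arrangement and conformer of the partners was followed, and a lower one is not ruled out.

Then the geometry, and a word on the measures used for it: Wiberg bond orders and charges are from GFN2-xTB. On the forming bond, the optimised product shows C8-O7 of length 1.38 Å at the product end, and the saddle point shows C8-O7 at 1.74 Å at the transition state. The guess of 1.82 Å for C8-O7 lay 0.08 Å too long.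

The same saddle point carries a C8-O7 bond order of 0.54, a C4-O7 bond order of 1.15 and a C8-Cl9 bond order of 0.89. As for the two partners, the phenoxide has given up electron density at the transition state, and the substrate has taken up electron density at the saddle point.

For the bond to chlorine, the reactant has a C8-Cl9 length of 1.74 Å at the path's start, and the saddle point has a C8-Cl9 length of 1.80 Å in the transition state. The forecast of 2.10 Å for C8-Cl9 proved 0.30 Å too long. The potential was fitted to ωB97M-V with def2-TZVPD. To agree with DFT on steps of this kind, the energy of the saddle point was lowered by three tenths of a kcal/mol.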